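`O=[C:3]1[O:5][CH2:6][C@@H:7]1c1ccoc1`

The bonds that have to break are C7-C6 and O5-C3, and those that have to rise to a double bond are C7-C3 and C6-O5, in `O=[C:3]1[O:5][CH2:6][C@@H:7]1c1ccoc1>>O=[C:3]=[CH:7]c1ccoc1.[O:5]=[CH2:6]`.

The step drawn here, read from left to right, is a [2+2] cycloreversion of a beta-lactone to a ketene and a carbonyl compound.

The reactant is the beta-lactone `O=[C:3]1[O:5][CH2:6][C@@H:7]1c1ccoc1`. Its four-membered ring holds one oxygen and three carbons. Read round the ring, the atoms run C3, O5, C6, C7 and back to C3. C3 is the carbonyl carbon of the lactone, and it carries a doubly bonded oxygen outside the ring. That carbon-oxygen double bond is drawn the same on both sides of the arrow. O5 is the ring oxygen, singly bonded to C3 and to C6. C6 is a methylene carbon with two hydrogens and no other substituent. C7 carries one hydrogen and a furan ring, and it is the one stereocentre of the reactant. The furan ring is five-membered. It is joined to C7 through a ring carbon that has no bond to the furan oxygen, and none of its own bonds changes in this step. Beyond the carbonyl oxygen on C3, the furan ring on C7 is the only substituent on the lactone ring.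

Now the step itself. C7-C6 breaks, and this parts the furan-bearing carbon from the methylene carbon. O5-C3 breaks, and this parts the ring oxygen from the carbonyl carbon. Two bonds break and none forms, and with both gone the ring is open and the atoms stand in two molecules. One is the ketene `O=[C:3]=[CH:7]c1ccoc1`. C7 and C3 remain joined in it, and C7-C3 rises to a double bond, which gives C3 a double bond to each of its two neighbours. C7 keeps its hydrogen and its furan ring and is no longer a stereocentre. The other molecule is formaldehyde, `[O:5]=[CH2:6]`. C6 and O5 remain joined in it, and C6-O5 rises to a double bond, while C6 keeps its two hydrogens. No hydrogen moves from one atom to another anywhere in the step.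

Counted from the minimum at the reactant end of the path, the energies are electronic, at B3LYP-D3(BJ)/def2-SVP in the gas phase; how far a bond has come is measured by the share made of its change in Wiberg bond order from end to end of the path.

This step's barrier is 57.3 kcal/mol and its reaction energy +29.6 kcal/mol.

At the saddle point C7-C6 measures 2.27 Å (bond order 0.33) and O5-C3 measures 1.83 Å (bond order 0.39).

There the two breaking bonds have come 65% of their way on the mean; in its class, 143 steps computed alike, the median is 62% and eight of ten lie between 55% and 68%: this step lies inside that span.

Cut in two at their median reaction energy, +25.4 kcal/mol, these steps part so: the less uphill half has its saddle points at a median of 57%, the other half at 65%: in this class the bonds have come less far at the saddle points of the less uphill steps; this step is of the more uphill half.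

Three classes, computed alike and ordered by their median reaction energies, each with that median and, behind it, the median of how far the bonds have come at its saddle points: 67 steps of the kind a diimide reduction of an alkyne: -89.5 kcal/mol, 15%; 251 steps of the kind a [2+2] cycloaddition of two ketenes to a 4-alkylidene beta-lactone (the diketene type): -30.8 kcal/mol, 33%; this step's own class, 143 steps: +25.4 kcal/mol, 62%.

A next step of this step's class has 7 points to allow for around the class's median: eight of ten or more of its steps keep within that; less far the less uphill that next step is.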